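As drawn in `COC(=O)O[C:3](=[CH2:4])[CH-:7][N+:1]#[C:9]C>>COC(=O)O[C:3]1=[CH:7][N:1]=[C:9](C)[CH2:4]1`, C3 carries a methyl carbonate group through its oxygen and has two carbon neighbours: the methylene carbon C4, joined by a double bond, and C7, joined by a single bond. C7 bears one hydrogen and the formal negative charge. Its other neighbour, N1, bears the formal positive charge and is triple-bonded to C9, which carries a methyl group. The reactant is a neutral molecule with opposite formal charges on two adjacent atoms, and its reacting atoms form an open chain running C4, C3, C7, N1, C9. The two ends of this chain, C4 and C9, join as the new bond C9-C4 forms. No bond breaks. Along the chain, C3-C4 drops to a single bond, C7-C3 rises to a double bond, and C9-N1 drops from a triple to a double bond, while the formal charges on N1 and C7 disappear. The product is a neutral five-membered ring of four carbons and one nitrogen. C4 is now a ring methylene carbon.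

We have computed 53 reactions of this reaction's class ourselves and counted them into a card (the numbers of one class's reactions, counted together); as drawn, each of them is a 1,5-electrocyclisation of a C-vinyl nitrile ylide; all of them start from a nitrile ylide with a prop-1-en-2-yl group on the carbanion carbon and a carbon group on the nitrile carbon, a C-vinyl nitrile ylide with methyl on the nitrile carbon and a group on the inner carbon of the vinyl group or a C-vinyl nitrile ylide with a para-substituted phenyl ring on the nitrile carbon. At ωB97M-V/def2-TZVP//B3LYP-D3(BJ)/def2-SVP in the gas phase, all energies are electronic; a barrier counts from the minimum at the reactant end of the path. From 9.1 kcal/mol to 10.8 kcal/mol run the middle eight tenths of the card's barriers; the median of all is 9.9 kcal/mol. Tried on its own members, each left out in turn, the median of the others misses the calculated barrier by 0.6 kcal/mol on the mean; 100% of these estimates lie within two kcal/mol. This reaction's own estimate, made without it, is 9.9 kcal/mol. Calculated, this reaction's barrier is 10.0 kcal/mol. Of the card's barriers eight in ten fill a range, and this one lies inside it. The estimate missed by 0.1 kcal/mol, too low; that is smaller than the card's mean error of 0.6 kcal/mol. At the saddle point, the card has C9-C4 between 2.43 Å and 2.46 Å in eight of ten reactions and estimates 2.45 Å; calculated: 2.45 Å.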